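`C=CC[N+:7](=[CH2:3])[O-:4].C[C:1](C(F)(F)F)=[CH2:2]`

As drawn, a methyl group and a trifluoromethyl group sit on C1, and an allyl group sits on N7: `C=CC[N+:7](=[CH2:3])[O-:4].C[C:1](C(F)(F)F)=[CH2:2]>>C=CC[N:7]1[CH2:3][C@:1](C)(C(F)(F)F)[CH2:2][O:4]1`. The step drawn here, read from left to right, is a 1,3-dipolar cycloaddition of a nitrone to an alkene.

The nitrone is `C=CC[N+:7](=[CH2:3])[O-:4]`. Its carbon end, C3, is a methylene carbon with two hydrogens, joined to N7 by a double bond. N7 carries the formal positive charge and is bonded to three partners: C3, O4 and the allyl group. O4 is joined to N7 by a single bond and carries the formal negative charge. The allyl group ends in a carbon-carbon double bond of its own, and this is a separate unit from the atoms that react. The alkene is `[CH2:2]=[C:1](C)C(F)(F)F`. Its double bond joins C1 to C2. C2 is a methylene end with two hydrogens, whereas C1 bears no hydrogen at all, its other two bonds going to the methyl group and the trifluoromethyl group.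

Two bonds form, C3-C1 and O4-C2. The oxygen of the nitrone is thus attached at the methylene end of the alkene, and the nitrone's carbon at the carbon that holds the two groups. C3-N7 drops to a single bond, and C1-C2 drops to a single bond. The product, `C=CC[N:7]1[CH2:3][C@:1](C)(C(F)(F)F)[CH2:2][O:4]1`, contains a new ring of five atoms and carries no formal charges. C1 now bears four carbon substituents and is drawn with a defined configuration, and the allyl group stays on the ring nitrogen.

Gas phase, electronic energies, barriers from the separated molecules; the geometries come from B3LYP-D3(BJ)/def2-SVP. The path computed for this step runs through the endo saddle point, though the exo one is lower in energy. Endo and exo go by the alkene's methyl group here, and not by its trifluoromethyl group. Between M06-2X/def2-TZVP and ωB97M-V/def2-TZVP this step's barrier moves by -0.8 kcal/mol: from 13.7 kcal/mol to 12.9 kcal/mol. Eight of ten of the 299 steps of its class computed alike show a move between -1.3 kcal/mol and -0.2 kcal/mol, with a median of -0.7 kcal/mol: this step lies inside that span. In eight of ten or more of these steps the class's median, added to the barrier at M06-2X/def2-TZVP, gave the barrier at ωB97M-V/def2-TZVP to within 0.6 kcal/mol: on a next step of the class computed alike allow for that much. For this step the sum is 13.0 kcal/mol and the barrier at ωB97M-V/def2-TZVP 12.9 kcal/mol: 0.1 kcal/mol apart, within the allowance.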